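In `C[C:4](=O)[CH2:3][CH:9]=O` the ketone carbon C4 bears a methyl group and a carbonyl oxygen, the aldehyde carbon C9 bears a carbonyl oxygen and the formyl hydrogen H9, and the methylene carbon C3, with its two hydrogens, stands between these two carbonyl carbons. The step as drawn is `C[C:4](=O)[CH2:3][CH:9]=O>>C[CH:4]=O.O=[C:9]=[CH2:3]`. A carbon-hydrogen bond forms, a carbon-carbon bond breaks, a carbon-hydrogen bond breaks and a carbon-carbon single bond becomes a double bond: this pattern the step shares with the other members of its class, steps that start from one molecule, all from two public data sets, all recomputed at one level. For the class it counts which bonds change and which of them share an atom, nothing else in the molecule; no member has more than 10 non-hydrogen atoms. Four bonds are involved, and all of them lie among C4, C3, C9 and H9. On the aldehyde side, C9-H9 breaks, and the formyl hydrogen H9 is handed across the methylene carbon to the ketone carbon, where C4-H9 forms. C4-C3 breaks, which opens the chain between the ketone carbon and the methylene carbon and leaves two separate molecules. C3-C9 rises to a double bond. At the saddle point C4, C3, C9 and H9 make up a ring of four atoms. New in the products are a formyl group at C4, which in acetaldehyde `CC=O` now bears the methyl group, the oxygen and the former H9, and a carbon-carbon double bond in ketene `[CH2:3]=[C:9]=O`, where C9 bears no hydrogen and stands between C3 and its oxygen. One level throughout, B3LYP-D3(BJ)/def2-SVP, gas phase, geometries and harmonic frequencies included; in this class one molecule passes through the saddle point; each barrier is taken from the minimum at the reactant end of the path. At absolute zero the vibrations still hold energy, the zero-point energy; its change up to the saddle point corrects the electronic barrier. The electronic barrier of this step, 64.3 kcal/mol, becomes 60.9 kcal/mol with zero-point energy: the correction amounts to -3.4 kcal/mol. Four in five of 270 counted steps of the class show a correction from -5.7 kcal/mol to -2.9 kcal/mol, median -3.7 kcal/mol; this step's correction lies inside that range. To estimate a further step of this class, take 3.7 kcal/mol off its electronic barrier and expect to be within 2.0 kcal/mol, as for at least four in five counted steps. What the median correction gives here, 60.6 kcal/mol, misses the computed 60.9 kcal/mol by 0.3 kcal/mol: inside the margin.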